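`C[Si](C)(C)[N:4]=[N+:7]=[N-:5].C[C:8]#[C:6]c1ccoc1`

Two bonds have to be made in this step, N4-C6 and N5-C8, and the drawing shows none that has to be broken outright: C6 stays joined to C8, and N7 stays joined to both N4 and N5. The whole change as drawn is `C[Si](C)(C)[N:4]=[N+:7]=[N-:5].C[C:8]#[C:6]c1ccoc1>>C[Si](C)(C)[n:4]1[n:7][n:5][c:8](C)[c:6]1-c1ccoc1`. As drawn, from left to right, this step is a 1,3-dipolar cycloaddition of an azide to an alkyne. On the left side, the azide is a chain of three nitrogen atoms, N4, N7 and N5, with a trimethylsilyl group on N4; N7 bears the formal positive charge and N5 the formal negative charge. The alkyne has its triple bond between C6 and C8, with a methyl group on C8 and a furan ring, joined through one of its carbons, on C6. On the right side, N4 is bonded to C6 and N5 to C8, so N4, N7, N5, C8 and C6 are closed into one ring. That ring keeps the trimethylsilyl group on N4, the furan ring on C6 and the methyl group on C8. The silyl-bearing nitrogen thus stands next to the carbon with the furan ring, and the terminal nitrogen of the azide stands next to the carbon with the methyl group.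

What follows is electronic energy at B3LYP-D3(BJ)/def2-SVP in the gas phase, with each barrier counted from the complex of the two partners, wherever nothing else is named. The bond orders are of Wiberg's kind, in the IAO basis. The atoms to look at along the path are N4 with C6 and N5 with C8. Once 4% of the stretch of the path in which the bonds change lies behind, the electronic energy at B3LYP-D3(BJ)/def2-SVP in the gas phase has come to 18.7 kcal/mol above the complex of the two partners; N4-C6 measures 2.45 Å (bond order 0.07), N5-C8 measures 2.42 Å (0.08).

How high is the transition state? The calculation gives a 26.0 kcal/mol barrier above the complex of the two partners, in electronic energy at B3LYP-D3(BJ)/def2-SVP in the gas phase. Beside it stands a 29.0 kcal/mol barrier above the complex of the two partners, in electronic energy at ωB97M-V/def2-TZVP//B3LYP-D3(BJ)/def2-SVP in the gas phase. Where on the path does the transition state lie? 31% of the stretch of the path in which the bonds change lies before the transition state. How far have the bond changes come there? Judged by how far the bond changes have come at the transition state, 24% on average (under 40% early, over 60% late), the transition state is early; the per cent of the stretch says where it lies on the way, which is another measure. The path has a single stage.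

Beyond the transition state the same atoms, N4, C6, N5 and C8, are the ones to look at. Once 50% of the stretch of the path in which the bonds change lies behind, the electronic energy at B3LYP-D3(BJ)/def2-SVP in the gas phase has come to 20.2 kcal/mol above the complex of the two partners; N4-C6 measures 2.06 Å (bond order 0.50), N5-C8 measures 1.85 Å (0.65). At 50% of that stretch the path is not yet at its end: the energy there lies 75.4 kcal/mol above the minimum at the product end of the path. The step has a reaction energy of -55.2 kcal/mol between the minima at the two ends of the path, in electronic energy at B3LYP-D3(BJ)/def2-SVP in the gas phase.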